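The forecaster could see the structures and the bonds that change, and it could see no energy, no distance and no bond order of the calculation. The step as drawn is `C[n:1]1[n:9][n:5][c:8](-c2ccc(C3OCCO3)o2)[n:7]1>>C[N-:1][N+:7]#[C:8]c1ccc(C2OCCO2)o1.[N:9]#[N:5]`. The step drawn here, read from left to right, is a loss of dinitrogen from a 2,5-disubstituted tetrazole to a nitrile imine. The ring of the reactant has five atoms, four nitrogens and C8. N1 carries the methyl group, and C8 carries a furan ring whose far side bears a dioxolane ring. Reading round the ring gives N1, N9, N5, C8 and N7, and then back to N1. Two ring bonds break, C8-N5 and N1-N9, and no new bond forms between separate atoms. N9 and N5 leave as dinitrogen, joined by a triple bond. N7 stays between N1 and C8, and the product is drawn with a triple bond from N7 to C8, a positive formal charge on N7 and a negative one on N1.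

The forecaster reasoned that the cost would lie in pulling two delocalized ring bonds apart before the triple bonds of the products were built. It expected the ring to be thermally robust. It also expected the furan ring to lower the barrier somewhat through conjugation with the emerging nitrile imine. The forecaster argued that the two breaking bonds should stretch unequally. It reasoned that breaking C8-N5 would create a cationic end at C8 that the furan ring could stabilize. It expected that bond to run ahead of N1-N9 since the nitrogen-nitrogen break would leave N1 anionic. The forecaster pictured both products as only partly formed at the saddle point and the step as close to thermoneutral in enthalpy; it concluded that the transition state would sit midway along the path.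

The energies come next. The level is ωB97M-V/def2-TZVP//B3LYP-D3(BJ)/def2-SVP in the gas phase and the energies are given in free energy (harmonic, 1 M), unless something else is named; a barrier is counted from the reactant at its lowest located minimum. The calculation gives a barrier of 46.7 kcal/mol in free energy (harmonic, 1 M) above the reactant at its lowest located minimum at ωB97M-V/def2-TZVP//B3LYP-D3(BJ)/def2-SVP in the gas phase. The blind forecast of 38.0 kcal/mol for the barrier in free energy (harmonic, 1 M) above the reactant at its lowest located minimum at ωB97M-V/def2-TZVP//B3LYP-D3(BJ)/def2-SVP in the gas phase was 8.7 kcal/mol too low. For the step as a whole the computed value is a 10.4 kcal/mol reaction energy in free energy (harmonic, 1 M) between the separate, relaxed molecules of the two sides at ωB97M-V/def2-TZVP//B3LYP-D3(BJ)/def2-SVP in the gas phase. At this level the step lies further uphill than the near-thermoneutral forecast, since releasing dinitrogen costs even more in enthalpy than in free energy.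

The geometry of the path comes after the energies. Along the path the bonds change in one stage. The saddle point carries a single imaginary frequency of 431i cm-1. The ring bond C8-N5 has a C8-N5 distance of 1.36 Å at the reactant end of the path and then a C8-N5 distance of 1.81 Å at the transition state. The forecast of 2.15 Å for C8-N5 was 0.34 Å too long. For N1-N9 the path runs from an N1-N9 distance of 1.33 Å at the reactant end of the path to an N1-N9 distance of 2.10 Å at the transition state. The forecast of 1.95 Å for N1-N9 was 0.15 Å too short, which counts as a hit.

Bond orders describe the same structure in another way. The charges are IAO charges and the bond orders are of Wiberg's kind, in the IAO basis, at B3LYP-D3(BJ)/def2-SVP. The two breaking bonds appear as C8-N5 with a bond order of 0.53 at the transition state and N1-N9 with a bond order of 0.37. Elsewhere in the ring the optimised structure has C8-N7 with a bond order of 1.82, N9-N5 with a bond order of 2.48 and N7-N1 with a bond order of 1.43. Of the stretching of the two breaking bonds in the imaginary mode, C8-N5 makes up 77%.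

How far along the path does this structure stand? C8-N5 stands at 60% of its change in bond order at the transition state, and N1-N9 stands at 72% of its change in bond order. The forecast that C8-N5 would run ahead does not hold: N1-N9 is further along. On average the two breaking bonds stand at 66% of their change in bond order, and the structure has a synchronicity of 0.91 at the transition state. The blind forecast that the transition state would be central does not hold: this is a late transition state.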